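Start with the two reactants: `C[C:1]1=[C:9](CC(C)C)[CH2:4][S:3](=O)(=O)[CH2:7]1`, the isobutyl member, and `C[C:1]1=[C:9](F)[CH2:4][S:3](=O)(=O)[CH2:7]1`, the fluoro member. Each is a five-membered ring with a sulfonyl group and one double bond. S3 sits between the methylene carbons C4 and C7, C7 is joined to C1, C4 is joined to C9, and the double bond runs between C1 and C9. C1 carries a methyl group in both members. C9 carries the one group that varies: isobutyl in one member, fluorine in the other. In the step, C4-S3 and C7-S3 break, C4-C9 and C1-C7 each rise to a double bond, and C9-C1 drops to a single bond, which leaves the diene `[CH2:7]=[C:1](C)[C:9](=[CH2:4])CC(C)C` or `[CH2:7]=[C:1](C)[C:9](=[CH2:4])F` plus `O=S=O`. So the varied group stands on a carbon that keeps all its neighbours, directly next to C4, a carbon that loses its bond to sulfur.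

The forecaster reasoned that the isobutyl chain would support the emerging diene and would gain some relief as the ring loosened. The forecaster reasoned that fluorine would pull density out of the growing pi system and would offer no such relief. It judged both effects second-order compared with the bond-breaking itself. The forecaster concluded that the isobutyl member would have the lower barrier, and that the margin would reflect those second-order effects.

What follows is electronic energy at ωB97M-V/def2-TZVP on geometries from B3LYP-D3(BJ)/def2-SVP in the gas phase wherever nothing else is named, with each barrier counted from the reactant at its lowest located minimum. The blind forecast that the isobutyl member would have the lower barrier does not hold: the barrier in electronic energy above the reactant at its lowest located minimum at ωB97M-V/def2-TZVP//B3LYP-D3(BJ)/def2-SVP in the gas phase for the fluoro member, 33.9 kcal/mol, is lower than that for the isobutyl member, 35.7 kcal/mol. On the size of the gap, the blind forecast of 1.5 kcal/mol for the gap by which the isobutyl member would lie below the other, both barriers taken in electronic energy above the reactant at its lowest located minimum at ωB97M-V/def2-TZVP//B3LYP-D3(BJ)/def2-SVP in the gas phase, came out 3.3 kcal/mol too large. In the calculation, the barrier in electronic energy above the reactant at its lowest located minimum at ωB97M-V/def2-TZVP//B3LYP-D3(BJ)/def2-SVP in the gas phase of the isobutyl member lies 1.8 kcal/mol above that of the fluoro member.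

Now each member's transition state, one bond at a time. The charges are IAO charges and the bond orders are of Wiberg's kind, in the IAO basis, at B3LYP-D3(BJ)/def2-SVP. The varied group stands on C9, and C9 is bonded to C4. The next bond to ask about is C4-S3. In the computed structures, the share of its change in bond order that C4-S3 has made at the transition state of the isobutyl member, 60%, is larger than that at the transition state of the fluoro member, 49%. Then comes C7-S3, on the other side of the ring: the share of its change in bond order that C7-S3 has made at the transition state of the isobutyl member, 47%, is smaller than that at the transition state of the fluoro member, 56%. For the place of the saddle point along the path, the transition state is central in both members. Where the step ends, the reaction energy in electronic energy between the separate, relaxed molecules of the two sides at ωB97M-V/def2-TZVP//B3LYP-D3(BJ)/def2-SVP in the gas phase for the fluoro member, 15.1 kcal/mol, is lower than that for the isobutyl member, 20.1 kcal/mol. For a second view of the barriers, the barrier in electronic energy above the reactant at its lowest located minimum at B3LYP-D3(BJ)/def2-SVP in the gas phase for the fluoro member, 20.0 kcal/mol, is lower than that for the isobutyl member, 23.1 kcal/mol.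

Now the charges on the reacting atoms, taken at the transition state. At C4, the charge on C4 at the transition state of the fluoro member, -0.39 e, is more negative than that at the transition state of the isobutyl member, -0.31 e. At C7, the charge on C7 at the transition state of the isobutyl member, -0.35 e, is more negative than that at the transition state of the fluoro member, -0.31 e. At S3, the charge on S3 at the transition state of the fluoro member, 1.54 e, and that at the transition state of the isobutyl member, 1.52 e, are about the same. Which of these charges goes along with the barrier in this pair?

In this pair the lower barrier in electronic energy above the reactant at its lowest located minimum at ωB97M-V/def2-TZVP//B3LYP-D3(BJ)/def2-SVP in the gas phase goes with the more negative charge on C4 at the transition state.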